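The one bond that has to break in `COc1ccc([C:1]2=[CH:7][C:3](=O)[C@@H:9]2C)cc1>>COc1ccc(/[C:1]([CH:7]=[C:3]=O)=[CH:9]\C)cc1` is C3-C9, the ring bond that joins the carbonyl carbon C3 to C9, the carbon with the methyl group. As drawn, from left to right, this step is an electrocyclic ring opening of a cyclobutenone to a vinylketene. The drawing also shows what else changes. The reactant contains a four-membered ring. Its ring atoms are C1, C7, C3 and C9, with the double bond between C1 and C7, the oxygen on C3, and the aryl ring with its methoxy group on C1. On the right of the arrow this ring is gone. C3 now ends a chain, doubly bonded to its oxygen and to C7, and C9 is joined to C1 by a double bond. So C3-C7 rises to a double bond, C1-C9 rises to a double bond, and C7-C1 drops to a single bond. The aryl ring stays on C1 and the methyl group stays on C9, and C7 and C9 each keep their hydrogen.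

What the drawing leaves open is how the energy runs along this path, where its top lies, and how the bond C3-C9 stands there. For the energies, barriers are counted from the minimum at the reactant end of the path; unless something else is named they are given in electronic energy, in the gas phase, at B3LYP-D3(BJ)/def2-SVP. For the bonds, bond orders are Wiberg bond orders in the IAO basis.

The atoms to look at are C3 and C9. 2% of the way along the stretch of the path in which the bonds change the electronic energy at B3LYP-D3(BJ)/def2-SVP in the gas phase lies 10.9 kcal/mol above the minimum at the reactant end of the path; C3-C9 measures 1.65 Å (bond order 0.86).

How high is the barrier on the way from the ring to the open chain? The calculation gives a barrier of 25.2 kcal/mol in electronic energy above the minimum at the reactant end of the path at B3LYP-D3(BJ)/def2-SVP in the gas phase, and beside it stands a barrier of 28.0 kcal/mol in electronic energy above the minimum at the reactant end of the path at ωB97M-V/def2-TZVP//B3LYP-D3(BJ)/def2-SVP in the gas phase. Along the path the bonds change in one stage.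

Where does the transition state lie? The transition state comes at 54% of the stretch of the path in which the bonds change. At what place in the stretch has the change in C3-C9 reached its midpoint? C3-C9 is half changed at 50% of that stretch. How far has the breaking bond come at the transition state? Early or late is judged here by the bond order: the breaking bond has come 57% of its way at the transition state (early under 40%, late over 60%), which makes it central; the place on the way, in per cent of the stretch, is a second measure.

How long is C3-C9 at that point, and what is its bond order? 54% of the way along the stretch of the path in which the bonds change the electronic energy at B3LYP-D3(BJ)/def2-SVP in the gas phase lies 25.2 kcal/mol above the minimum at the reactant end of the path; C3-C9 measures 2.11 Å (bond order 0.42). From the point at 54% of that stretch the energy has 21.4 kcal/mol yet to fall to the minimum at the product end of the path. The computed path has a reaction energy in electronic energy between the minima at the two ends of the path at B3LYP-D3(BJ)/def2-SVP in the gas phase that comes to 3.8 kcal/mol.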